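Bonds to make and break in `CC(C)(c1c(F)c(F)c(F)c(F)c1F)[C:3]#[CH:9].Cl[B:8](Cl)[Cl:6]>>CC(C)(c1c(F)c(F)c(F)c(F)c1F)/[C:3](=[CH:9]/[Cl:6])[B:8](Cl)Cl`: C3-B8 forms, C9-Cl6 forms, B8-Cl6 breaks. As drawn, from left to right, this step is a haloboration of an alkyne, boron and the halogen adding to one side over four centres. Partner A is `[CH:9]#[C:3]C(C)(C)c1c(F)c(F)c(F)c(F)c1F`, which bears C3 and C9, and partner B is `Cl[B:8](Cl)[Cl:6]`, which bears Cl6 and B8. Reading the drawing: C9 is the terminal alkyne carbon and carries the hydrogen; C3 carries the quaternary carbon with its two methyl groups and the pentafluorophenyl ring. Boron therefore ends up on the substituted alkyne carbon and chlorine on the terminal one, and boron keeps two chlorines. C3 and C9 share a triple bond in partner A and a double bond in the product. The same chlorine, Cl6, leaves B8 and ends up on C9, so all four atoms take part in the same step.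

Charges are IAO charges and bond orders are Wiberg bond orders in the IAO basis, at B3LYP-D3(BJ)/def2-SVP. What does the transition state look like, and how far has each of the three bonds come there? The optimised structure has C3-B8 at 1.74 Å and C9-Cl6 at 2.48 Å and B8-Cl6 at 1.92 Å at the transition state. The bond being broken starts from a B8-Cl6 distance of 1.75 Å at the reactant end of the path. The two new bonds end at a C3-B8 distance of 1.56 Å at the product end of the path and a C9-Cl6 distance of 1.74 Å. Now the progress of each bond: C3-B8 has made 63% of its change in bond order at the transition state, and C9-Cl6 has made 20% of its change in bond order. For the breaking bond, B8-Cl6 has made 32% of its change in bond order. What is the sequence along the path? Along the path C9-Cl6 lags behind C3-B8, and along the path B8-Cl6 lags behind C3-B8. Along the path C9-Cl6 and B8-Cl6 change together. As for the overall shape, the path has a single stage, and this is an early transition state.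

Which partner gives electrons? Partner A has given up 0.32 e of charge at the transition state, and partner B has taken up 0.32 e of charge at the transition state.

Now the energy. Energies are given in electronic energy with zero-point energy at ωB97M-V/def2-TZVP//B3LYP-D3(BJ)/def2-SVP in the gas phase and a barrier is counted from the separated molecules, unless something else is named. How high is the climb? The calculation gives a barrier that comes to 18.9 kcal/mol above the separated molecules, in electronic energy with zero-point energy at ωB97M-V/def2-TZVP//B3LYP-D3(BJ)/def2-SVP in the gas phase. What does it cost, in electronic energy, to bend each partner into shape? The electronic distortion energy of partner A at B3LYP-D3(BJ)/def2-SVP in the gas phase, 17.8 kcal/mol, is smaller than that of partner B, 30.5 kcal/mol. The 17.8 kcal/mol of electronic energy to distort partner A, the 30.5 kcal/mol of electronic energy to distort partner B and the electronic interaction energy of -35.3 kcal/mol between them add up to the barrier of 13.0 kcal/mol in electronic energy above the separated molecules at B3LYP-D3(BJ)/def2-SVP in the gas phase. Where does the step end? It finishes with a reaction energy that comes to -13.9 kcal/mol between the separate, relaxed molecules of the two sides, in electronic energy with zero-point energy at ωB97M-V/def2-TZVP//B3LYP-D3(BJ)/def2-SVP in the gas phase.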